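`C[c:9]1oc(=O)[cH:5][cH:3][cH:4]1.CO[C:6]#[CH:8]>>CO[C:6]1=[CH:8][C@:9]2(C)OC(=O)[C@H:5]1[CH:3]=[CH:4]2`

`C[c:9]1oc(=O)[cH:5][cH:3][cH:4]1.FC(F)(F)[C:6]#[CH:8]>>C[C@:9]12OC(=O)[C@H:5]([CH:3]=[CH:4]1)[C:6](C(F)(F)F)=[CH:8]2`

As drawn, from left to right, either reaction is a Diels-Alder reaction of a 2-pyrone with an alkyne.

One change between the two: the methoxy member has a methoxy group on C6 of the alkyne, and the trifluoromethyl member has a trifluoromethyl group on that same atom. The rest of both drawings is identical. The pyrone is a six-membered ring holding one ring oxygen and a carbonyl carbon, with a methyl group on the ring carbon bonded to that oxygen. That methyl-bearing carbon is C9. Going round the ring from it: C4, C3, C5, then the carbonyl carbon. The diene runs C9, C4, C3, C5, with C9 and C5 as its ends. The alkyne is terminal: C6 carries the changed group and C8 carries a hydrogen. Two bonds form, C5-C6 and C9-C8, and none breaks. C4-C9 and C5-C3 drop to single bonds, C3-C4 rises to a double bond, and C6-C8, a triple bond in the alkyne, is a double bond in the product. Note the position: the changed group sits directly on C6, an atom that takes a new bond. Each product is a bicyclic lactone with C5 and C9 as bridgeheads, joined by the ester bridge, by C3-C4 and by C6-C8. The changed group stays on C6, now an alkene carbon.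

The zero of both barriers is the separated molecules; which barrier is the lower is said only for gaps over 1.0 kcal/mol; the numbers compared are electronic energies in the gas phase; one set of geometries, from B3LYP-D3(BJ)/def2-SVP, serves both levels.

The methoxy member comes to a barrier of 19.2 kcal/mol at B3LYP-D3(BJ)/def2-SVP, the trifluoromethyl member to one of 16.4 kcal/mol; between the two lies a gap of 2.8 kcal/mol, the trifluoromethyl member being the lower.

At B3LYP-D3(BJ)/def2-TZVP the calculation gives 22.4 kcal/mol for the methoxy member and 20.4 kcal/mol for the trifluoromethyl member, a gap of 2.0 kcal/mol with the trifluoromethyl member as the lower.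

With the change of level the methoxy member's barrier moves by +3.2 kcal/mol and the trifluoromethyl member's by +4.0 kcal/mol: the gap (the trifluoromethyl member's barrier less the methoxy member's) goes from -2.8 kcal/mol to -2.0 kcal/mol and so moves by 0.8 kcal/mol.

Across 533 counted pairs of 315 reactions in this class, by size, the median move is 3.7 kcal/mol for a barrier and 0.5 kcal/mol for a gap, and eight gaps of ten move by 1.0 kcal/mol or less; of the 344 pairs whose gap is called at B3LYP-D3(BJ)/def2-SVP, the order is kept at B3LYP-D3(BJ)/def2-TZVP by 296, turned round by none and too close to call for 48; this pair is among those counted.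

Where a further pair of the class comes in, the gap at B3LYP-D3(BJ)/def2-TZVP is estimated as the gap at B3LYP-D3(BJ)/def2-SVP, plus or minus 1.0 kcal/mol in eight cases of ten; a barrier by itself moves by 3.7 kcal/mol in the median, at least twice as far as a gap (0.5 kcal/mol); these numbers leave aside how near either level comes to the truth.

The gap of this pair moves by 0.8 kcal/mol, which lies within the 1.0 kcal/mol of eight in ten; the trifluoromethyl member has the lower barrier at B3LYP-D3(BJ)/def2-SVP and at B3LYP-D3(BJ)/def2-TZVP alike: the order holds.

How often such an estimate holds was counted on some computed cases of the class; for further cases it may hold less often.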